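The step is drawn as `COC(=O)[C:5]1=[CH:9][CH:8]=[CH:3]C1.FC(F)C[CH:7]=[O:4]>>COC(=O)[C@:5]12C[C@H:3]([CH:8]=[CH:9]1)[C@@H:7](CC(F)F)[O:4]2`. On the left stands a five-membered carbon ring whose ester group sits directly on C5, one end of the diene unit C5, C9, C8, C3. The other end, C3, carries a hydrogen and no other group, and the ring methylene joins the two ends. On the right, the aldehyde carbon C7 bears a hydrogen and a methylene, and the difluoromethyl group stands on that methylene; O4 is the aldehyde oxygen. Read across the arrow, two bonds form, C3-C7 and C5-O4, and the carbon with the ester group then bears O4. C7-O4 drops to a single bond, C3-C8 and C9-C5 each drop to a single bond, and C8-C9 rises to a double bond. The step drawn here, read from left to right, is a hetero-Diels-Alder reaction of a diene with a heterodienophile. At the saddle point the reacting atoms form a ring of six atoms, and its shape is exo, with the ester carbonyl group s-trans to the C9-C5 double bond.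

The saddle point and the minima on both sides were optimised at B3LYP-D3(BJ)/def2-SVP, and every other level below is a single point on those structures. How high is the barrier there, what reaction energy goes with it, and how far do both numbers differ from level to level? Here the level is B3LYP-D3(BJ)/def2-SVP in the gas phase, energies are told in electronic energy and a barrier is measured from the separated molecules, save where something else is named. The calculation places the step at a 19.0 kcal/mol barrier above the separated molecules, in electronic energy at B3LYP-D3(BJ)/def2-SVP in the gas phase. Between the two sides it finds a reaction energy of -5.2 kcal/mol between the separate, relaxed molecules of the two sides, in electronic energy at B3LYP-D3(BJ)/def2-SVP in the gas phase.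

What does B3LYP/6-31G(d) give for the two numbers? Its single point returns a 25.3 kcal/mol barrier above the separated molecules, in electronic energy at B3LYP/6-31G(d)//B3LYP-D3(BJ)/def2-SVP in the gas phase. For the two sides, the same single point returns a reaction energy of 1.7 kcal/mol between the separate, relaxed molecules of the two sides, in electronic energy at B3LYP/6-31G(d)//B3LYP-D3(BJ)/def2-SVP in the gas phase. Set against B3LYP-D3(BJ)/def2-SVP, B3LYP/6-31G(d)//B3LYP-D3(BJ)/def2-SVP raises the barrier, counted from the separated molecules, by 6.3 kcal/mol; both barriers are in electronic energy in the gas phase.

The question then passes to PBE0-D3(BJ)/def2-TZVP. The single point assigns the step an 18.7 kcal/mol barrier above the separated molecules, in electronic energy at PBE0-D3(BJ)/def2-TZVP//B3LYP-D3(BJ)/def2-SVP in the gas phase. Its two sides stand apart by a reaction energy of -9.1 kcal/mol between the separate, relaxed molecules of the two sides, in electronic energy at PBE0-D3(BJ)/def2-TZVP//B3LYP-D3(BJ)/def2-SVP in the gas phase. Set against B3LYP-D3(BJ)/def2-SVP, PBE0-D3(BJ)/def2-TZVP//B3LYP-D3(BJ)/def2-SVP moves the barrier, counted from the separated molecules, by 0.3 kcal/mol: the two values count as about the same; both barriers are in electronic energy in the gas phase.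

Two single points remain, which share one functional and differ in basis set. For the first of them, the calculation has a 22.7 kcal/mol barrier above the separated molecules, in electronic energy at ωB97X-D/6-311+G(d,p)//B3LYP-D3(BJ)/def2-SVP in the gas phase. Alongside it stands a reaction energy of -6.8 kcal/mol between the separate, relaxed molecules of the two sides, in electronic energy at ωB97X-D/6-311+G(d,p)//B3LYP-D3(BJ)/def2-SVP in the gas phase. Set against B3LYP-D3(BJ)/def2-SVP, ωB97X-D/6-311+G(d,p)//B3LYP-D3(BJ)/def2-SVP raises the barrier, counted from the separated molecules, by 3.7 kcal/mol; both barriers are in electronic energy in the gas phase. The other basis set brings a 24.3 kcal/mol barrier above the separated molecules, in electronic energy at ωB97X-D/def2-TZVP//B3LYP-D3(BJ)/def2-SVP in the gas phase. The two sides there are separated by a reaction energy of -5.5 kcal/mol between the separate, relaxed molecules of the two sides, in electronic energy at ωB97X-D/def2-TZVP//B3LYP-D3(BJ)/def2-SVP in the gas phase. Set against B3LYP-D3(BJ)/def2-SVP, ωB97X-D/def2-TZVP//B3LYP-D3(BJ)/def2-SVP raises the barrier, counted from the separated molecules, by 5.3 kcal/mol; both barriers are in electronic energy in the gas phase.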